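What does it cost to close a five-membered ring across a carbonyl group? The drawing runs `O=C(C(F)(F)F)[C:1]#[N+:8][S-:3].COC[C:7](c1ncco1)=[O:6]>>COC[C@:7]1(c2ncco2)[C:1](C(=O)C(F)(F)F)=[N:8][S:3][O:6]1`. The step drawn here, read from left to right, is a 1,3-dipolar cycloaddition of a nitrile sulfide to a carbonyl group. This way round is one of two ways in which these two partners could add; calculation alone does not settle which way such partners take in an experiment. Partner A is `O=C([C:1]#[N+:8][S-:3])C(F)(F)F`, which bears C1, S3 and N8, and partner B is `COC[C:7](=[O:6])c1ncco1`, which bears O6 and C7.

Start with what the structures demand. Two bonds form: C1-C7, between the carbon of partner A and the carbonyl carbon of partner B, and S3-O6, between the sulfur end of partner A and the carbonyl oxygen. C7-O6 drops to a single bond. C1-N8 is drawn triple in partner A and double in the product, and N8 stays joined to S3 in the ring. C1 carries a carbonyl group bearing a trifluoromethyl group, while C7 carries a methoxymethyl group and an oxazole ring. That leaves plain questions for the bench chemist. Do both new bonds form in the same step? Which way does charge move between the partners? What does bending each partner cost, and how high is the barrier?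

How far apart are the joining atoms at the transition state? The optimised structure has C1-C7 at 1.96 Å and S3-O6 at 2.38 Å at the transition state. Charges are IAO charges and bond orders are Wiberg bond orders in the IAO basis, at B3LYP-D3(BJ)/def2-SVP. Turning to the new bonds, the bond order of C1-C7 at the transition state, 0.43, is larger than that of S3-O6, 0.30. The old bonds at that point show a bond order of 2.00 for C1-N8 at the transition state and a bond order of 1.45 for C7-O6. The two forming bonds have made 41% of their change in bond order on average, and this is a central transition state. As for the shape of the route, the path runs in one stage, with a synchronicity of 0.87 at the transition state.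

Now the electrons. Start with the frontier orbitals: the gap from the HOMO of partner B to the LUMO of partner A at B3LYP-D3(BJ)/def2-SVP, 3.3 eV, is smaller than the gap from the HOMO of partner A to the LUMO of partner B at B3LYP-D3(BJ)/def2-SVP, 5.1 eV. And the charge itself? In the calculation, partner A has given up 0.18 e of charge at the transition state, and partner B has taken up 0.18 e of charge at the transition state. The sulfur end of partner A tells the same thing atom by atom: S3 has 0.01 e on S3 at the reactant end of the path, against 0.33 e on S3 at the transition state.

That brings us to the price. Energies are given in electronic energy at ωB97M-V/def2-TZVP//B3LYP-D3(BJ)/def2-SVP in the gas phase and a barrier is counted from the complex of the two partners, unless something else is named. What does it take to bend each partner into its shape at the transition state? Here, the electronic distortion energy of partner A at B3LYP-D3(BJ)/def2-SVP in the gas phase, 24.1 kcal/mol, is larger than that of partner B, 15.4 kcal/mol. Set against that bill stands an electronic interaction energy of -31.2 kcal/mol between the two distorted partners at the transition state at B3LYP-D3(BJ)/def2-SVP in the gas phase.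

So how high is the climb? The step costs a barrier of 18.8 kcal/mol at ωB97M-V/def2-TZVP//B3LYP-D3(BJ)/def2-SVP in the gas phase, in electronic energy, above the complex of the two partners. Where does the step end? It ends at the closed ring, with a -24.7 kcal/mol reaction energy at ωB97M-V/def2-TZVP//B3LYP-D3(BJ)/def2-SVP in the gas phase, in electronic energy, between the minima at the two ends of the path.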